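`Fc1cccc([N:5]=[N+:4]=[N-:9])c1.C/[CH:2]=[CH:1]\CC#N`

We have two bonds to make, N5-C2 and N9-C1, so let us write the whole step on the board: `Fc1cccc([N:5]=[N+:4]=[N-:9])c1.C/[CH:2]=[CH:1]\CC#N>>C[C@@H:2]1[N:5](c2cccc(F)c2)[N:4]=[N:9][C@@H:1]1CC#N`. No bond has to break outright: N5-N4 drops to a single bond, and C2-C1 drops to a single bond. As drawn, from left to right, this step is a 1,3-dipolar cycloaddition of an azide to an alkene.

Let us walk round the structures slowly. N5 carries the fluorinated aryl ring, N4 the formal positive charge and N9 the formal negative charge. On the alkene, C2 bears the methyl group and C1 bears the cyanomethyl group. In the product, C2, N5, N4, N9 and C1 make a five-membered ring. At the saddle point between the two sides, the reacting atoms form a ring of five atoms.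

We locate that saddle point and the minima on both sides at B3LYP-D3(BJ)/def2-SVP. Every other level we look at today is a single point on those structures. So we have three questions on the board. How high does the saddle point stand? How much energy does the step release? And how far apart do those numbers lie from one level to another?

Energies are given in electronic energy at B3LYP-D3(BJ)/def2-SVP in the gas phase and a barrier is counted from the separated molecules, unless something else is named. We start at the level that found the structures, where the calculation gives a barrier that comes to 11.1 kcal/mol above the separated molecules, in electronic energy at B3LYP-D3(BJ)/def2-SVP in the gas phase. For the step as a whole, we write down a reaction energy that comes to -29.7 kcal/mol between the separate, relaxed molecules of the two sides, in electronic energy at B3LYP-D3(BJ)/def2-SVP in the gas phase.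

Now we change the basis set and leave the functional alone. The saddle point now stands at a barrier that comes to 9.4 kcal/mol above the separated molecules, in electronic energy at B3LYP-D3(BJ)/6-31G(d)//B3LYP-D3(BJ)/def2-SVP in the gas phase. Beside it we write a reaction energy that comes to -31.4 kcal/mol between the separate, relaxed molecules of the two sides, in electronic energy at B3LYP-D3(BJ)/6-31G(d)//B3LYP-D3(BJ)/def2-SVP in the gas phase. Set against B3LYP-D3(BJ)/def2-SVP, B3LYP-D3(BJ)/6-31G(d)//B3LYP-D3(BJ)/def2-SVP lowers the barrier, counted from the separated molecules, by 1.7 kcal/mol; both barriers are in electronic energy in the gas phase.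

Let us go back to the original basis set and take another functional. Here we find a barrier that comes to 11.5 kcal/mol above the separated molecules, in electronic energy at PBE0-D3(BJ)/def2-SVP//B3LYP-D3(BJ)/def2-SVP in the gas phase. The two sides of the step stand apart by a reaction energy that comes to -37.1 kcal/mol between the separate, relaxed molecules of the two sides, in electronic energy at PBE0-D3(BJ)/def2-SVP//B3LYP-D3(BJ)/def2-SVP in the gas phase. Set against B3LYP-D3(BJ)/def2-SVP, PBE0-D3(BJ)/def2-SVP//B3LYP-D3(BJ)/def2-SVP moves the barrier, counted from the separated molecules, by 0.4 kcal/mol: the two values count as about the same; both barriers are in electronic energy in the gas phase.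

A third functional goes on the board, still with that basis set. Its line starts with a barrier that comes to 15.6 kcal/mol above the separated molecules, in electronic energy at ωB97X-D/def2-SVP//B3LYP-D3(BJ)/def2-SVP in the gas phase. Then comes a reaction energy that comes to -36.7 kcal/mol between the separate, relaxed molecules of the two sides, in electronic energy at ωB97X-D/def2-SVP//B3LYP-D3(BJ)/def2-SVP in the gas phase. Set against B3LYP-D3(BJ)/def2-SVP, ωB97X-D/def2-SVP//B3LYP-D3(BJ)/def2-SVP raises the barrier, counted from the separated molecules, by 4.5 kcal/mol; both barriers are in electronic energy in the gas phase.

One entry remains: we keep this third functional and change its basis set. The saddle point now has a barrier that comes to 20.4 kcal/mol above the separated molecules, in electronic energy at ωB97X-D/def2-TZVP//B3LYP-D3(BJ)/def2-SVP in the gas phase. For the whole step, we note a reaction energy that comes to -30.2 kcal/mol between the separate, relaxed molecules of the two sides, in electronic energy at ωB97X-D/def2-TZVP//B3LYP-D3(BJ)/def2-SVP in the gas phase. Set against B3LYP-D3(BJ)/def2-SVP, ωB97X-D/def2-TZVP//B3LYP-D3(BJ)/def2-SVP raises the barrier, counted from the separated molecules, by 9.3 kcal/mol; both barriers are in electronic energy in the gas phase.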